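`FC(F)(F)[C:4]#[N+:2][O-:7].CC/[CH:8]=[CH:6]/[N+](=O)[O-]>>CC[C@H:8]1[O:7][N:2]=[C:4](C(F)(F)F)[C@@H:6]1[N+](=O)[O-]`

`FC(F)(F)[C:4]#[N+:2][O-:7].CC(C)/[CH:8]=[CH:6]/[N+](=O)[O-]>>CC(C)[C@@H:8]1[O:7][N:2]=[C:4](C(F)(F)F)[C@H:6]1[N+](=O)[O-]`

Taken from left to right as drawn, the one reaction is a 1,3-dipolar cycloaddition of a nitrile oxide to an alkene and so is the other.

What stays the same in both reactions is the left-hand partner `FC(F)(F)[C:4]#[N+:2][O-:7]`, a nitrile oxide in which C4 carries the trifluoromethyl group and is triple-bonded to N2, with N2 formally positive and O7 formally negative. The other molecule on the left-hand side is an alkene: `CC/[CH:8]=[CH:6]/[N+](=O)[O-]` in the ethyl member and `CC(C)/[CH:8]=[CH:6]/[N+](=O)[O-]` in the isopropyl member. In each, a nitro group sits on C6 and the varied group on C8, trans across the double bond C6-C8.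

The right-hand side of each reaction holds one molecule, `CC[C@H:8]1[O:7][N:2]=[C:4](C(F)(F)F)[C@@H:6]1[N+](=O)[O-]` for the ethyl member and `CC(C)[C@@H:8]1[O:7][N:2]=[C:4](C(F)(F)F)[C@H:6]1[N+](=O)[O-]` for the isopropyl member: a five-membered ring of C4, C6, C8, O7 and N2. Two bonds are new on that side, C4-C6 and O7-C8, and they close the ring. C6-C8 drops to a single bond. C4-N2, triple on the left-hand side, is drawn double on the right-hand side, and the formal charges on N2 and O7 are gone. No pair of atoms bonded on the left-hand side is parted on the right-hand side.

The one group that is changed is the substituent on C8: an ethyl group in the ethyl member, an isopropyl group in the isopropyl member. On both sides of each reaction it sits directly on C8, an atom whose bonds change: on the left-hand side on an alkene carbon, on the right-hand side on the ring carbon joined to O7 and C6.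

Both reaction energies are defined alike: the difference between the separate, relaxed molecules of the two sides, with the left-hand side subtracted; lower means further towards the negative; at 1.0 kcal/mol or less apart, two reaction energies are too close to call; what is compared throughout is the reaction energy at B3LYP-D3(BJ)/def2-SVP in the gas phase; structures are not part of the comparison: reactants and products are those of B3LYP-D3(BJ)/def2-SVP, and so are the harmonic frequencies; each free energy is that of ideal gases at 1 atm and 298.15 K; both reactions join two molecules into one; the entropy lost with the free motion of two molecules enters only the free energy, with a plus sign.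

The reaction energies in electronic energy are -46.2 kcal/mol (the ethyl member) and -47.5 kcal/mol (the isopropyl member); the isopropyl member's reaction energy is the lower of the two, by 1.3 kcal/mol.

The ethyl member has a reaction energy of -28.3 kcal/mol in free energy, the isopropyl member one of -29.2 kcal/mol; the two differ by 0.9 kcal/mol: too close to call.

The difference, the isopropyl member's reaction energy less the ethyl member's, is what a formal exchange would cost or give: the isopropyl member's reaction forwards together with the ethyl member's backwards.

As the kind of energy changes, the ethyl member's reaction energy shifts by +17.9 kcal/mol, the isopropyl member's by +18.3 kcal/mol; that takes the difference from -1.3 kcal/mol to -0.9 kcal/mol: a change of 0.4 kcal/mol.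

Within the class (865 counted pairs from 961 reactions), a pair's difference changes by a median of 0.5 kcal/mol, against 17.2 kcal/mol for a reaction energy alone, both as sizes; in eight pairs out of ten the change is 1.0 kcal/mol or less; for the 624 pairs that can be ranked in electronic energy, the ranking in free energy is the same in 553, reversed in none and too close to call in 71; that count includes this pair.

In the case of one more pair from this class, no correction is applied: the difference in electronic energy is taken over in free energy, and eight times out of ten that misses by 1.0 kcal/mol or less; of the 624 ranked pairs the ranking survives in 553; single reaction energies are shifted at least twice as much, 17.2 kcal/mol against 0.5 kcal/mol in the median; what is measured is the change of the kind of energy, not the error of the harmonic treatment.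

Held against that rule, this pair's difference changes by 0.4 kcal/mol, within the rule's 1.0 kcal/mol; the ranking that can be given in electronic energy, with the isopropyl member lower, is too close to call in free energy.

How often such an estimate holds was counted on some computed cases of the class; for further cases it may hold less often.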